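`C[C:4]#[CH:8].c1coc(O[BH:9]Oc2ccco2)c1`

Of C8-B9, C4-H9 and B9-H9 in `C[C:4]#[CH:8].c1coc(O[BH:9]Oc2ccco2)c1>>C/[CH:4]=[CH:8]/[B:9](Oc1ccco1)Oc1ccco1`, which bonds have to be made and which have to be broken?

As drawn, from left to right, this step is a hydroboration of an alkyne by a free monomeric borane, boron and hydrogen adding to one side over four centres.

Let us take the labels one at a time. C8-B9 and C4-H9 are the two new bonds on the product side, and B9-H9 is the one bond that is gone. H9 passes from B9 to C4, and B9 takes C8 as a new partner. Four atoms matter here: C4, C8, B9 and H9.

On the left stand two molecules. One is propyne, a chain of three carbons: a methyl group on C4, C4 triply bonded to C8, and one hydrogen on C8, the end of the chain. The other is a borane in which B9 carries H9 and two oxygen atoms. Each of those oxygens leads on to a furan ring, a five-membered ring of four carbons and one oxygen, and it is joined to the ring carbon next to the ring oxygen. The two groups of this kind on B9 are drawn alike.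

On the right stands one molecule, an alkene. C4 carries the methyl group and the former H9. C8 carries its own hydrogen and B9. Between C4 and C8 the drawing has a double bond where the left side has a triple one. B9 has three neighbours here, C8 and the two oxygens. The methyl group and B9 stand on opposite sides of that double bond.

The comparison is of electronic energies in the gas phase; by reaction energy is meant the difference between the separate, relaxed molecules of the two sides; both levels are run on one set of geometries, from B3LYP-D3(BJ)/def2-SVP.

This step's reaction energy reads -52.1 kcal/mol at B3LYP-D3(BJ)/def2-SVP and -47.8 kcal/mol at B3LYP-D3(BJ)/def2-TZVP; that is a shift of +4.3 kcal/mol.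

In this class, with 155 steps counted, shifts run from +4.1 kcal/mol to +5.4 kcal/mol in eight cases of ten, with a median of +4.6 kcal/mol; among those counted, this step lies inside that span.

On a further step of the class, the class's rule gives that step's reaction energy at B3LYP-D3(BJ)/def2-TZVP as the one at B3LYP-D3(BJ)/def2-SVP plus 4.6 kcal/mol; 0.8 kcal/mol is the margin (how far that span reaches from its median); that margin is on the change of level alone.

Applied to this step, the rule turns -52.1 kcal/mol into -47.5 kcal/mol (plus 4.6 kcal/mol), against -47.8 kcal/mol at B3LYP-D3(BJ)/def2-TZVP, 0.3 kcal/mol away, inside the margin; without the median shift the two values lie 4.3 kcal/mol apart.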